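Two bonds are to be broken and one made in the step `CC(C)=[CH:9][C:7](=[O:8])[NH:3]O>>[O+:8]#[C-:7].CC(C)=[CH:9][NH:3]O`: C7-C9 breaks and N3-C7 breaks. N3-C9 forms. By its class are meant the steps of two public data sets, computed anew, that share its pattern of bonds formed, broken and changed in order between the same elements. The reactant is an unsaturated amide with four labelled atoms: N3, C7, O8 and C9. C7 is the carbonyl carbon, double-bonded to O8 and singly bonded to both the alkene carbon C9 and the nitrogen N3. Besides C7, N3 carries one hydrogen and a hydroxyl group. C9 carries one hydrogen and is double-bonded to an unlabelled carbon that bears two methyl groups. The step has one reactant and two products, and no further reagent appears in it. Every hydrogen stays on the atom that bears it in the reactant. C7 is the atom that gives up both of its bonds to the rest of the molecule, and it departs with O8 as carbon monoxide. C7-O8, a double bond in the reactant, is drawn as a triple bond in this diatomic product, with a formal positive charge on O8 and a formal negative charge on C7. At the saddle point, three of the four labelled atoms form a ring, and a bond that changes lies outside it. What is new in the other product is N3-C9: C9 now bears N3 in the place where it bore C7, and N3 now bears the alkene carbon along with its hydrogen and hydroxyl group. Geometries from B3LYP-D3(BJ)/def2-SVP; on them electronic energies in the gas phase, barriers from the minimum at the reactant end of the path. This step's barrier reads 93.1 kcal/mol at M06-2X/def2-TZVP and 94.6 kcal/mol at ωB97M-V/def2-TZVP, a move by +1.5 kcal/mol. The class's own record, 58 steps computed alike: a median move of +0.1 kcal/mol, eight of ten from -0.9 kcal/mol to +0.8 kcal/mol: this step lies over the upper end of that span. Between M06-2X/def2-TZVP and ωB97M-V/def2-TZVP the class's median move is small, +0.1 kcal/mol: on a next step of this class computed alike it is the allowance that counts: 1.0 kcal/mol around the barrier at M06-2X/def2-TZVP with the median added, as in eight of ten or more of these steps. For this step the sum did not come within the allowance: 93.2 kcal/mol, 1.4 kcal/mol from its barrier at ωB97M-V/def2-TZVP; with nothing added the two barriers lie 1.5 kcal/mol apart; this step is itself among the 58 steps counted.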